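`Br[C:4]#[N+:9][O-:2].O=C(c1ccco1)[CH:7]=[CH2:5]`

The bonds that change in this cycloaddition lie in a ring of five atoms, O2, N9, C4, C5 and C7, and this ring is also the shape that the reacting atoms take at the transition state, with the carbonyl group s-cis to the reacting double bond beside it. Three of these atoms come from `Br[C:4]#[N+:9][O-:2]`, in which C4 carries the bromine atom, N9 the formal positive charge and O2 the formal negative charge. The other two come from `O=C(c1ccco1)[CH:7]=[CH2:5]`, where C5 is the terminal methylene carbon and C7 is the carbon atom joined to the carbonyl group, which in turn bears the furan ring. The product is `O=C(c1ccco1)[C@H:7]1[O:2][N:9]=[C:4](Br)[CH2:5]1`.

Reading the drawn structures, two bonds form: C4-C5 forms between the brominated carbon and the methylene end, and O2-C7 forms between the oxide oxygen and the carbon next to the carbonyl group. Within the ring, C5-C7 drops to a single bond, and the triple bond drawn between C4 and N9 becomes a double bond in the product. The furan ring, the carbonyl group and the bromine atom are drawn the same on both sides of the reaction.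

The structures leave several questions open. How high is the barrier? Where on the path does the transition state lie? How far has each of the two new bonds come at a given point, and how is the path shaped?

Two conventions are needed for what comes next. Throughout, by bond order is meant the Wiberg bond order in the IAO basis, by charge the IAO charge. Likewise, energies are given in electronic energy at B3LYP-D3(BJ)/def2-SVP in the gas phase, unless something else is named, and a barrier is counted from the complex of the two partners.

As to the shape of the path, the path runs in one stage. On the location of the saddle point, the transition state comes at 26% of the stretch of the path in which the bonds change; judged by how far the bond changes have come, the transition state is early. The climb to that point comes out as an 8.4 kcal/mol barrier in electronic energy above the complex of the two partners at B3LYP-D3(BJ)/def2-SVP in the gas phase. Single-point refinement on the same geometry yields an 11.7 kcal/mol barrier in electronic energy above the complex of the two partners at ωB97M-V/def2-TZVP//B3LYP-D3(BJ)/def2-SVP in the gas phase.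

Beyond the saddle point, what there is to look at is the pair of contacts that close the ring, one at the methylene end and one at the carbon beside the carbonyl group, each with its length and bond order. In the middle region, 48% into the stretch of the path in which the bonds change, the electronic energy at B3LYP-D3(BJ)/def2-SVP in the gas phase stands at 2.3 kcal/mol above the complex of the two partners; C4-C5 is 1.92 Å long (bond order 0.62), O2-C7 is 2.29 Å long (0.35).

The progress of each new bond can also be stated for each bond alone. For the carbon-carbon contact, C4-C5 is half changed at 41% of the stretch of the path in which the bonds change. For the oxygen-carbon contact, O2-C7 is half changed at 59% of that stretch. These two values are what the calculation offers on the timing of the two bonds, and nothing beyond them is claimed in this discussion.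

What remains is the product end of the path, where the five atoms are joined as the dihydroisoxazole ring of the drawn product and where the same two lengths and bond orders can be read once again, along with the energy relative to the complex. At the close of the stretch, 99% into the stretch of the path in which the bonds change, the electronic energy at B3LYP-D3(BJ)/def2-SVP in the gas phase stands at 36.5 kcal/mol below the complex of the two partners; C4-C5 is 1.53 Å long (bond order 0.98), O2-C7 is 1.62 Å long (0.82).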